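Which bonds change in the step `C=[CH:4][C:9](=O)[NH:6]C>>C[N:6]=[C:9]=O.C=[CH2:4]`, and how high is its barrier? The reactant `C=[CH:4][C:9](=O)[NH:6]C` is a secondary amide. Its carbonyl carbon C9 carries the oxygen of the amide group and has two further neighbours among the reacting atoms: the nitrogen N6 and the carbon C4. N6 bears a methyl group and the hydrogen H6. C4 is the inner carbon of a vinyl group: it carries one hydrogen of its own and a double bond to the terminal methylene carbon. No atom in the three species carries a formal charge as drawn. Steps of two public data sets, computed anew, with the same pattern of forming, breaking and order-changing bonds between the same elements make up its class.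

One molecule gives two here, methyl isocyanate `C[N:6]=[C:9]=O` and ethene `C=[CH2:4]`. The hydrogen H6 passes from N6 to C4: the N6-H6 bond breaks and C4-H6 forms. The chain is cut between the vinyl group and the carbonyl carbon, where C9-C4 breaks. N6-C9, a single bond in the amide, rises to a double bond. At the saddle point the reacting atoms C4, C9, N6 and H6 form a ring of four atoms. The methyl group stays on N6, and the oxygen stays on C9 with its double bond. In the isocyanate N6 now bears the methyl group and a double bond to C9, which has lost its carbon neighbour and carries two double bonds, one to N6 and one to oxygen. In ethene C4 now bears two hydrogens, the former H6 among them, and keeps its double bond to the methylene carbon.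

On geometries from B3LYP-D3(BJ)/def2-SVP throughout: electronic energies in the gas phase, with barriers from the minimum at the reactant end of the path. Between M06-2X/def2-TZVP and ωB97M-V/def2-TZVP this step's barrier moves by -0.8 kcal/mol: from 80.8 kcal/mol to 80.0 kcal/mol. The class's own record, 175 steps computed alike: a median move of -0.5 kcal/mol, eight of ten from -2.0 kcal/mol to +0.7 kcal/mol: this step lies inside that span. A small median move, -0.5 kcal/mol: what counts on a next step of this class computed alike is the allowance, 1.5 kcal/mol around the barrier at M06-2X/def2-TZVP with the median added: it held in eight of ten or more of these steps. For this step the sum is 80.3 kcal/mol and the barrier at ωB97M-V/def2-TZVP 80.0 kcal/mol: 0.3 kcal/mol apart, within the allowance; taken as it is, the barrier at M06-2X/def2-TZVP misses that at ωB97M-V/def2-TZVP by 0.8 kcal/mol; this step is one of the 175 steps counted.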